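Which bonds do you have to make, and which do you have to take apart, reading from left to right in `COC(=O)[C:8](C)=[C:5]=O.C1C[CH:2]=[CH:7]1>>COC(=O)[C@:8]1(C)[C:5](=O)[C@H:7]2CC[C@@H:2]12`?

The step drawn here, read from left to right, is a [2+2] cycloaddition of a ketene with an alkene to a cyclobutanone.

Look at the product side and you find two new bonds: C8-C2 forms, and C5-C7 forms. What becomes of the double bonds on the left? C8-C5 drops to a single bond, and C7-C2 drops to a single bond.

Who are the partners, then? One is a ketene, in which C8 is doubly bonded to C5 and C5 is doubly bonded to its oxygen. At C8 you see a methyl group and a methyl ester group. The other partner is cyclobutene, a carbon ring of four atoms. Its double bond is C7-C2, and each of these two atoms carries one hydrogen.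

And what do you have on the right? You have one molecule, made of two four-membered rings that share a single bond. The ring made in this step runs through C8, C5, C7 and C2, and C7-C2 is the bond it shares with the ring of the former cyclobutene. The product is drawn with a defined configuration at C8, C7 and C2.

Each reaction energy is the difference between the separate, relaxed molecules of the two sides: what the product side has, less what the reactant side has; the class is one in which two molecules become one; geometries, harmonic frequencies and energies are all computed at B3LYP-D3(BJ)/def2-SVP in the gas phase; 298.15 K, every species an ideal gas at 1 atm. For this step the calculation gives a reaction energy of -26.0 kcal/mol in electronic energy and of -9.3 kcal/mol in free energy: its correction is +16.7 kcal/mol. Two molecules end as one, so free motion has turned into vibration: the entropy term alone comes to +14.0 kcal/mol; the rest of the correction, +2.7 kcal/mol, is zero-point energy and thermal enthalpy. Taking every class together, over 22,021 computed steps in which two molecules become one, none larger than 28 non-hydrogen atoms, the corrections centre on a median of +18.1 kcal/mol, with four in five between +16.1 kcal/mol and +19.7 kcal/mol; for a step whose class is not counted, that gives: electronic reaction energy plus 18.1 kcal/mol, margin 2.0 kcal/mol. That margin comes from the classes counted, most of them cycloadditions, and does not hold for every class: many steps that join two molecules add only about 15 kcal/mol. +17.1 kcal/mol is the median correction of 85 counted steps of this one class; four in five of them lie from +16.0 kcal/mol to +18.3 kcal/mol; this step lies inside that range. With the class known, add 17.1 kcal/mol to a further step's electronic reaction energy to get the one in free energy, with a margin of 1.2 kcal/mol (how far that range reaches from its median); the margins told here describe the correction's spread, not the reaction energy's accuracy. Here the rule by the count of molecules yields -7.9 kcal/mol and the calculation -9.3 kcal/mol: a gap of 1.4 kcal/mol, inside that rule's margin of 2.0 kcal/mol. The class's rule, worked likewise: -26.0 kcal/mol plus 17.1 kcal/mol gives -8.9 kcal/mol, 0.4 kcal/mol from the computed -9.3 kcal/mol, inside the class's margin of 1.2 kcal/mol; on this step the class's rule is the closer of the two.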